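At the reactant end of the path stand two partners, the sulfine `C/[CH:3]=[S+:9]/[O-:8]` and the alkene `CC(=O)O[C:6]1=[CH:4]CCCC1`; the drawn product is `CC(=O)O[C@:6]12CCCC[C@H:4]1[C@H:3](C)[S:9][O:8]2`. The step drawn here, read from left to right, is a 1,3-dipolar cycloaddition of a sulfine (a thiocarbonyl oxide) to an alkene. The group on the reacting carbon of the ring sits under the dipole's middle atom, and the ring that holds the reacting double bond points away from that atom. In the sulfine, C3 carries a methyl group and one hydrogen and is doubly bonded to S9. S9 bears a formal positive charge and is singly bonded to O8, which bears a formal negative charge. In the alkene, C4 and C6 are the doubly bonded pair of a six-membered carbon ring. C6 also carries an acetate group through the ester oxygen, and C4 carries one hydrogen. The remaining four ring atoms are methylene carbons. Reading across to the product, two bonds form: C3-C4 and O8-C6. C3-S9 drops to a single bond, and C4-C6 drops to a single bond. The formal charges on S9 and O8 are gone in the drawn product, where S9 is bonded to C3 and O8 alone. C3, C4, C6, O8 and S9 now make up a five-membered ring, which shares C4-C6 with the six-membered carbon ring. C6 ends up bonded to two oxygens, the ester oxygen and O8, and C3 keeps its methyl group. The drawn product has a defined configuration at C3, C4 and C6.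

Energies and bond orders now enter the account. The level is B3LYP-D3(BJ)/def2-SVP in the gas phase and the energies are given in electronic energy, unless something else is named; a barrier is counted from the complex of the two partners. Charges are IAO charges and bond orders are Wiberg bond orders in the IAO basis. The pairs to watch are C3 with C4 and O8 with C6. At 25% of the stretch of the path in which the bonds change the electronic energy at B3LYP-D3(BJ)/def2-SVP in the gas phase is 15.5 kcal/mol above the complex of the two partners, with C3-C4 at 2.32 Å (bond order 0.24), O8-C6 at 2.47 Å (0.12). Where does the transition state lie? The transition state comes at 38% of the stretch of the path in which the bonds change. Judged by how far the bond changes have come at the transition state, 34% on average (under 40% early, over 60% late), the transition state is early; the per cent of the stretch says where it lies on the way, which is another measure. How high does it stand? The calculation gives a barrier in electronic energy above the complex of the two partners at B3LYP-D3(BJ)/def2-SVP in the gas phase that comes to 17.8 kcal/mol. Right beside it stands a barrier in electronic energy above the complex of the two partners at ωB97M-V/def2-TZVP//B3LYP-D3(BJ)/def2-SVP in the gas phase that comes to 25.1 kcal/mol. Which of the two new bonds has come further at the transition state? At the transition state, O8-C6 is less advanced than C3-C4. Do C3-C4 and O8-C6 change together or one after the other? Along the path C3-C4 changes before O8-C6. C3-C4 is half changed at 40% of the stretch of the path in which the bonds change, and O8-C6 is half changed at 64% of that stretch. The path runs in one stage. The same four atoms, C3, C4, O8 and C6, are the ones to read next. At 100% of the stretch of the path in which the bonds change the electronic energy at B3LYP-D3(BJ)/def2-SVP in the gas phase is 26.7 kcal/mol below the complex of the two partners, with C3-C4 at 1.58 Å (bond order 0.97), O8-C6 at 1.48 Å (0.91). At 100% of that stretch the path is not yet at its end: the energy there lies 14.0 kcal/mol above the minimum at the product end of the path. The step has a -40.7 kcal/mol reaction energy in electronic energy between the minima at the two ends of the path at B3LYP-D3(BJ)/def2-SVP in the gas phase. A basis as small as def2-SVP describes oxidised sulfur poorly. On the same geometries the more reliable ωB97M-V/def2-TZVP gives this step a reaction energy of -36.7 kcal/mol.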